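`C[Si](C)(C)/[CH:1]=[C:8](Cl)/[CH:4]=[CH:11]\[CH:6]=[CH:3]/[CH3:9]`

A trimethylsilyl group sits on C1 and a chlorine atom on the neighbouring C8 in the reaction `C[Si](C)(C)/[CH:1]=[C:8](Cl)/[CH:4]=[CH:11]\[CH:6]=[CH:3]/[CH3:9]>>C[Si](C)(C)[CH2:1]/[C:8](Cl)=[CH:4]\[CH:11]=[CH:6]/[CH:3]=[CH2:9]`. As drawn, from left to right, this step is a [1,7]-sigmatropic hydrogen shift. The reactant `[CH3:9]\[CH:3]=[CH:6]/[CH:11]=[CH:4]\[C:8](Cl)=[CH:1]\[Si](C)(C)C` is an open chain of seven carbon atoms, C1, C8, C4, C11, C6, C3 and C9 in that sequence, with three double bonds in alternation with single bonds: C1-C8, C4-C11 and C3-C6. C1 carries one hydrogen besides the trimethylsilyl group, and C8 carries the chlorine and no hydrogen. C4, C11, C6 and C3 each bear one hydrogen and no other substituent. C9, at the other end of the chain, is a methyl group, and H9 is one of its three hydrogens. The two atoms that exchange H9 are therefore the two ends of the chain: one bears the trimethylsilyl group, the other bears hydrogens alone. The chain is drawn cis across C4-C11 and across C3-C6, and the trimethylsilyl group is drawn cis to the chlorine across C1-C8. In this step H9-C9 breaks and H9-C1 forms. C8-C1, C11-C4 and C3-C6 each drop to a single bond, and C4-C8, C6-C11 and C9-C3 each rise to a double bond. The product `[CH2:9]=[CH:3]/[CH:6]=[CH:11]\[CH:4]=[C:8](\Cl)[CH2:1][Si](C)(C)C` has a terminal methylene at C9, and C1 is now a saturated carbon bearing the trimethylsilyl group, the former H9 and one further hydrogen. The new double bonds C4-C8 and C6-C11 are drawn cis along the chain, and the chlorine stands on C8 of the first of them. Counted from the reactant at its lowest located minimum: electronic energies, gas phase, geometries from B3LYP-D3(BJ)/def2-SVP throughout. This step's barrier is 22.3 kcal/mol at B3LYP/def2-SVP and 18.8 kcal/mol at B3LYP-D3(BJ)/def2-SVP: it moves by -3.5 kcal/mol. The class's own record, 151 steps computed alike: a median move of -2.3 kcal/mol, eight of ten from -5.0 kcal/mol to -0.9 kcal/mol: this step lies inside that span. A next step of this class computed alike: its barrier at B3LYP/def2-SVP plus the class's median, give or take 2.7 kcal/mol, is what to expect at B3LYP-D3(BJ)/def2-SVP: it held in eight of ten or more of these steps. On this step itself 22.3 kcal/mol with the median added gives 20.0 kcal/mol, 1.2 kcal/mol from the 18.8 kcal/mol at B3LYP-D3(BJ)/def2-SVP: within that allowance.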